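`C/[N:8]=[N+:5](\C)[N-:2]C(=O)C(F)(F)F.Br[C:9]#[CH:3]>>C[N:8]1[N:5](C)[N:2](C(=O)C(F)(F)F)[C:9](Br)=[CH:3]1`

`CC[N-:2]/[N+:5](C)=[N:8]/C.Br[C:9]#[CH:3]>>CC[N:2]1[N:5](C)[N:8](C)[CH:3]=[C:9]1Br`

The pair shown is made of two reactions of a single class: from left to right as drawn, a 1,3-dipolar cycloaddition of an azimine to an alkyne each time.

The single change between the two structures is the group on N2: the trifluoroacetyl member carries a trifluoroacetyl group there, joined through its carbonyl carbon, and the ethyl member carries an ethyl group, joined through its methylene carbon. On the left-hand side of each reaction stand two separate molecules. One is the azimine, an open chain of three nitrogens, N8, N5 and N2, with a methyl group on N8, a methyl group on N5, a formal positive charge on N5 and a formal negative charge on N2. The other is the alkyne, with bromine on C9 and hydrogen on C3. On the right-hand side of each stands one neutral molecule, a five-membered ring of N8, N5, N2, C9 and C3. The right-hand side has two bonds that the left-hand side lacks: N8-C3 and N2-C9. N8-N5 drops to a single bond, C3-C9 is a triple bond on the left and a double bond on the right, and the two formal charges are gone. The varied group sits directly on N2, an atom whose bonds change: on the left at the negative end of the chain, on the right on the ring nitrogen bonded to C9.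

A difference of 1.0 kcal/mol or less is too close to call; above that, the lower reaction energy is the more negative or less positive one; reactants and products keep the structures optimised at B3LYP-D3(BJ)/def2-SVP, at whichever level their energy is computed; what is compared throughout is the electronic reaction energy in the gas phase; both reaction energies are defined alike: the difference between the separate, relaxed molecules of the two sides, with the left-hand side subtracted.

The reaction energies at B3LYP/def2-SVP are -57.1 kcal/mol (the trifluoroacetyl member) and -52.0 kcal/mol (the ethyl member); the trifluoroacetyl member's reaction energy is the lower of the two, by 5.1 kcal/mol.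

For the reaction energy at B3LYP-D3(BJ)/def2-SVP the calculation returns -65.5 kcal/mol for the trifluoroacetyl member and -60.1 kcal/mol for the ethyl member: the trifluoroacetyl member is lower in reaction energy by 5.4 kcal/mol.

Subtracting the trifluoroacetyl member's reaction energy from the ethyl member's gives the energy of a formal exchange: the ethyl member's reaction forwards, the trifluoroacetyl member's backwards.

The step from B3LYP/def2-SVP to B3LYP-D3(BJ)/def2-SVP changes the reaction energy of the trifluoroacetyl member by -8.4 kcal/mol and that of the ethyl member by -8.1 kcal/mol; the difference was +5.1 kcal/mol and becomes +5.4 kcal/mol: a change of 0.3 kcal/mol.

From 377 reactions of this class 570 pairs were formed and counted: this change of level shifts a reaction energy by 8.0 kcal/mol and the difference within a pair by 0.4 kcal/mol, median sizes; in eight pairs out of ten the difference changes by at most 0.9 kcal/mol; 460 pairs can be ranked at B3LYP/def2-SVP, and at B3LYP-D3(BJ)/def2-SVP the ranking is unchanged in 424, reversed in none and lost, as too close, in 36; that count includes this pair.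

Looking ahead to the next pair of this class, take the difference as it stands at B3LYP/def2-SVP and use that value at B3LYP-D3(BJ)/def2-SVP: eight pairs out of ten stay within 0.9 kcal/mol; the ranking is kept in 424 of 460 ranked pairs; for a single reaction energy the median shift is 8.0 kcal/mol, two times the difference's 0.4 kcal/mol or more; agreement between the two settings is counted; the accuracy of either level is a separate matter.

For this pair the rule is off by 0.3 kcal/mol, a miss within the 0.9 kcal/mol that covers eight pairs in ten; at B3LYP/def2-SVP as at B3LYP-D3(BJ)/def2-SVP, the lower reaction energy belongs to the trifluoroacetyl member.

How often such an estimate holds was counted on some computed cases of the class; for further cases it may hold less often.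

On the same geometries the more reliable ωB97M-V/def2-TZVP gives reaction energies of -62.8 kcal/mol for the trifluoroacetyl member and -59.7 kcal/mol for the ethyl member.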